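Let us put `C[C:3](C)=[N:8][NH:9][CH2:5][NH2:1]` on the board and read it as drawn. C3 carries two methyl groups and is doubly bonded to N8. N8 is singly bonded to N9, which bears one hydrogen and the methylene carbon C5. On C5 sits the primary amino nitrogen N1. On the product side we have `C[C:3](C)(/[N:8]=[NH+:9]\[CH2-:5])[NH2:1]`. There N1 is attached to C3, C5 has become a terminal methylene with a formal negative charge, and N9 carries a formal positive charge. Two bonds are redrawn outright: C3-N1 forms and C5-N1 breaks. The atoms C3, N8, N9, C5 and N1 make up a ring of five atoms at the transition state, so the amino group moves across the chain from one carbon to the other.

What would we expect with the structures alone in hand? The forecaster reasoned that addition of the amino lone pair to C3 should be the easy part. It thought that C3 could take up a tetrahedral arrangement and that the charge growing on N8 would be passed into the nitrogen-nitrogen linkage. Cleavage at C5 was expected to be costly, since it would leave a carbanion there. The forecaster concluded that bond making should come first and bond breaking should come near the end. It reasoned that the charge-separated product would lie high above the neutral reactant, so the transition state should look like the product. The forecaster pictured two stages passing through one saddle point. The barrier was expected to pay for the separation of charge, for the five-membered cyclic arrangement and for lost conjugation.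

Now we walk the path, and we need two conventions. For the energies, barriers are counted from the minimum at the reactant end of the path; unless something else is named they are given in electronic energy, in the gas phase, at B3LYP-D3(BJ)/def2-SVP. For the bonds, by bond order is meant the Wiberg bond order in the IAO basis.

We stop where N1 is reaching toward C3 and look at both of its carbon partners: 25% into the stretch of the path in which the bonds change, the electronic energy at B3LYP-D3(BJ)/def2-SVP in the gas phase stands at 43.3 kcal/mol above the minimum at the reactant end of the path; C3-N1 is 1.94 Å long (bond order 0.34), C5-N1 is 1.49 Å long (0.97).

Next we want to know where each bond crosses its midpoint. The calculation gives that C3-N1 reaches half of its change at 35% of the stretch of the path in which the bonds change, and that C5-N1 reaches half of its change at 66% of that stretch. On the sequence: the blind forecast that C3-N1 would change before C5-N1 along the path holds: along the path C5-N1 lags behind C3-N1.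

Where is the saddle point on this stretch? The calculation says that the transition state lies at 67% of the stretch of the path in which the bonds change. On its position: the blind forecast that the transition state would be late holds: judged by how far the bond changes have come, the transition state is late.

Do the two changes separate into distinct episodes? On the shape of the path: the forecast that the path would run in two stages does not hold: along the path the bonds change in one stage.

Then we go to the far end of the stretch and look again at the two bonds of N1: 100% into the stretch of the path in which the bonds change, the electronic energy at B3LYP-D3(BJ)/def2-SVP in the gas phase stands at 51.7 kcal/mol above the minimum at the reactant end of the path; C3-N1 is 1.47 Å long (bond order 0.99), C5-N1 is 2.35 Å long (0.15).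

How high is the top? The calculation gives a barrier of 58.4 kcal/mol in electronic energy above the minimum at the reactant end of the path at B3LYP-D3(BJ)/def2-SVP in the gas phase. Beside it, on the same geometry, stands a barrier of 56.7 kcal/mol in electronic energy above the minimum at the reactant end of the path at ωB97M-V/def2-TZVP//B3LYP-D3(BJ)/def2-SVP in the gas phase. On the height: the blind forecast of 45.0 kcal/mol for the barrier in electronic energy above the minimum at the reactant end of the path at B3LYP-D3(BJ)/def2-SVP in the gas phase came out 13.4 kcal/mol too low. At this level the guess that addition to C3 would be the easy part does not hold: most of the barrier is climbed while C5-N1 is still intact.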